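Reading `CC[C:9]([N-:8][N+:2]#[C:6]C)=[O:1]>>CC[c:9]1[n:8][n:2][c:6](C)[o:1]1` as drawn: an ethyl group sits on C9, the carbonyl carbon, and a methyl group sits on C6, the carbon at the other end of the chain. Note to self, get the connectivity straight. The reactant is one open-chain molecule, neutral overall, and its reacting backbone runs C9, N8, N2, C6. N8 carries the formal minus charge and is singly bonded to both C9 and N2. N2 carries the formal plus charge and has a triple bond to C6. O1 is the carbonyl oxygen, double-bonded to C9. Only one molecule takes part, and the chain closes on itself: C6-O1 forms, and it is the one new bond. With the ring drawn with alternating bonds, C9-O1 drops to a single bond, N8-C9 rises to a double bond, and C6-N2 goes from a triple to a double bond. The product is a neutral ring of five atoms, and its new feature is that closure. O1 now links C6 and C9, and N2 and N8 bear no formal charge.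

We have computed 30 reactions of this reaction's class ourselves and counted them into a card (a summary in numbers, counted over reactions of one class); as drawn, each of them is a ring closure of an N-acyl nitrile imine to a 1,3,4-oxadiazole; all of them start from a nitrile imine whose nitrile carbon bears a carbon group and whose end nitrogen bears an acyl group, an alkoxycarbonyl group or a carbonyl group with a group bound through sulfur. Energies are electronic energies at ωB97M-V/def2-TZVP//B3LYP-D3(BJ)/def2-SVP in the gas phase; a barrier counts from the minimum at the reactant end of the path. Eight of ten barriers of the card lie between 4.3 kcal/mol and 5.7 kcal/mol; the median is 4.9 kcal/mol. The card's test on itself: each member is left out in turn and given the median of the others; the mean absolute error is 0.6 kcal/mol, and 93% of the estimates lie within two kcal/mol. For this reaction, left out of the count, the card says 4.9 kcal/mol. The calculation on this reaction itself puts the barrier at 4.8 kcal/mol. The range of eight in ten of the card's barriers has this one inside it. Estimate and calculation lie 0.1 kcal/mol apart, the estimate too high; on the mean the card errs by 0.6 kcal/mol, so this miss is the smaller. At the saddle point, the card has C6-O1 between 2.26 Å and 2.33 Å in eight of ten reactions and estimates 2.32 Å; calculated: 2.33 Å.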